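`[CH:7]#[CH:9].Brc1ccc(O[BH:4]Oc2ccc(Br)cc2)cc1`

What barrier does the step below have in two kinds of calculation, and what allowance does its class call for on a next step? In the drawn reaction, boron B4 carries H4 and two bromophenoxy groups, and the alkyne carbons C7 and C9 carry one hydrogen each: `[CH:7]#[CH:9].Brc1ccc(O[BH:4]Oc2ccc(Br)cc2)cc1>>Brc1ccc(O[B:4](Oc2ccc(Br)cc2)[CH:7]=[CH2:9])cc1`. As drawn, from left to right, this step is a hydroboration of an alkyne by a free monomeric borane, boron and hydrogen adding to one side over four centres. The alkyne is ethyne, `[CH:7]#[CH:9]`, and its two carbons are equivalent as drawn. The borane, `Brc1ccc(O[BH:4]Oc2ccc(Br)cc2)cc1`, has three substituents on B4: H4 and two oxygens. Each of these oxygens is attached to a six-membered benzene ring, and each ring has its bromine para to that oxygen, so the two arms on boron are identical. Two bonds form and one breaks. C7-B4 forms, joining boron to carbon. C9-H4 forms, and B4-H4 breaks, which passes H4 from boron to C9. The C7-C9 triple bond becomes a double bond. The product, `[CH2:9]=[CH:7][B:4](Oc1ccc(Br)cc1)Oc1ccc(Br)cc1`, is new in its vinyl group on boron: C7 now bears B4 and one hydrogen, C9 bears two hydrogens, the former H4 among them, and B4 bears a carbon in place of its hydrogen. Electronic energies in the gas phase, barriers from the separated molecules; both levels on geometries from B3LYP-D3(BJ)/def2-SVP. The barrier of this step: 21.8 kcal/mol at B3LYP-D3(BJ)/def2-SVP; 24.7 kcal/mol at ωB97M-V/def2-TZVP; the move, +2.9 kcal/mol. Of its class 126 steps are computed alike: for them that move has a median of +2.0 kcal/mol, and eight of ten lie between +1.1 kcal/mol and +3.4 kcal/mol: this step lies inside that span. The ωB97M-V/def2-TZVP barrier of a next step computed alike is estimated from its B3LYP-D3(BJ)/def2-SVP barrier by adding the class's median, and 1.4 kcal/mol is the allowance: of the steps counted, eight of ten or more bear that out. The bare distance between this step's two barriers is 2.9 kcal/mol; counting the median in, the sum is 23.8 kcal/mol, the distance 0.9 kcal/mol: within the allowance. This step is one of the 126 steps counted.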